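`FC(F)(F)[c:8]1nc[cH:2][n:4][n:7]1.COC(=O)CC[C:1]#[CH:6]`

A trifluoromethyl group sits on C8 and a hydrogen on C2 in the reaction as drawn, `FC(F)(F)[c:8]1nc[cH:2][n:4][n:7]1.COC(=O)CC[C:1]#[CH:6]>>COC(=O)CC[c:1]1[c:8](C(F)(F)F)nc[cH:2][cH:6]1.[N:4]#[N:7]`.

The step drawn here, read from left to right, is a Diels-Alder reaction of a triazine or pyridazine with an alkyne in which dinitrogen leaves in the same kinetic step.

From the saddle point the path followed at this level leads down to the aromatic ring and dinitrogen and passes the bicyclic adduct's geometry without stopping at a minimum.

The first molecule, `FC(F)(F)[c:8]1nc[cH:2][n:4][n:7]1`, is a six-membered ring of three nitrogens and three carbons. C8 and C2 stand opposite each other in it. On one side of the ring, C8 is bonded to N7, N7 to N4 and N4 to C2. On the other side, C8 is bonded to an unlabelled nitrogen, and C2 to an unlabelled ring carbon that bears a hydrogen. The partner, `[CH:6]#[C:1]CCC(=O)OC`, has a triple bond between C1 and C6 at the end of its chain. C6 bears a hydrogen. C1 bears two methylene groups that end in a methyl ester group. Two bonds form: C8-C1 joins the carbon with the trifluoromethyl group to the carbon with the chain, and C2-C6 joins the two carbons that bear hydrogen. Two bonds break, C8-N7 and N4-C2, and these breaks free N4 and N7 as dinitrogen, `[N:4]#[N:7]`. New in `COC(=O)CC[c:1]1[cH:6][cH:2]cn[c:8]1C(F)(F)F` is a six-membered ring with a single nitrogen, in which C1 and C6 stand where N7 and N4 stood, and the trifluoromethyl group and the chain sit on adjacent ring carbons.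

Measured from the separated molecules, the two barriers share one level, B3LYP-D3(BJ)/def2-SVP in the gas phase, which also gave geometries and harmonic frequencies; in this class two molecules meet at the saddle point. The zero-point energy is the vibrational energy left at absolute zero; the saddle point's share less the starting point's is added to the electronic barrier. The electronic barrier of this step, 16.3 kcal/mol, becomes 17.4 kcal/mol with zero-point energy: the correction amounts to +1.1 kcal/mol. Counted over 296 of the class's steps, the correction has a median of +0.8 kcal/mol; the middle four fifths reach from +0.5 kcal/mol to +1.1 kcal/mol; the step told here lies at the upper end of that range. A margin of 0.3 kcal/mol around the electronic barrier plus 0.8 kcal/mol took in at least four in five of these steps: keep it for a further step. 16.3 kcal/mol plus 0.8 kcal/mol makes 17.1 kcal/mol; computed: 17.4 kcal/mol; the gap, 0.3 kcal/mol, lies inside the margin.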